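Look with me at the reaction as drawn, and begin with the groups that sit on and next to the reacting atoms: `C[S:5][O:7][C@@H:6](c1cccc(F)c1)[C:2]#[CH:3]>>C[S@@:5]([CH:3]=[C:2]=[CH:6]c1cccc(F)c1)=[O:7]`. As drawn, from left to right, this step is a [2,3]-sigmatropic rearrangement of a propargylic sulfenate to an allenyl sulfoxide.

What do you find on the left? S5 carries a methyl group and one oxygen, O7, and it has no other neighbour. O7 links S5 to C6. C6 carries a hydrogen, a meta-fluorophenyl ring and C2, and as drawn it is a stereocentre. C2 and C3 make up a terminal alkyne, with one hydrogen on C3. Where does the fluorine stand? On the aromatic ring, meta to the ring carbon joined to C6, and you will see that it is bonded to none of the reacting atoms. The methyl group and the ring come through the step unchanged.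

Now turn to the bonds: five of them change. Which bond is new? C3-S5 forms, and this joins the alkyne end to sulfur. Which bond is lost? C6-O7 breaks, and this parts the oxygen from its carbon. The other three are changes of order: C2-C6 rises to a double bond, O7-S5 rises to a double bond, and the triple bond C3-C2 drops to a double bond. At the saddle point, S5, O7, C6, C2 and C3 form a ring of five atoms.

What do you hold on the right? An allene with C2 in the middle: C3 bears S5 and a hydrogen, and C6 bears the aromatic ring and a hydrogen. S5 now bears the methyl group, O7 and C3, and the stereocentre as drawn sits at S5.

Electronic energies in the gas phase, barriers from the reactant at its lowest located minimum; both levels on geometries from B3LYP-D3(BJ)/def2-SVP. Between M06-2X/def2-TZVP and ωB97M-V/def2-TZVP this step's barrier moves by -1.3 kcal/mol: from 23.3 kcal/mol to 22.0 kcal/mol. That move has a median of -1.8 kcal/mol in its class (65 steps computed alike) and runs from -2.5 kcal/mol to -1.5 kcal/mol in eight of ten: this step lies over the upper end of that span. For a next step of this class computed alike: add the class's median to the barrier at M06-2X/def2-TZVP and allow for 0.7 kcal/mol: in eight of ten or more of these steps the sum lay that near the barrier at ωB97M-V/def2-TZVP. This step's own sum, 21.5 kcal/mol, misses its barrier at ωB97M-V/def2-TZVP by 0.5 kcal/mol: within the allowance; the allowance is the longer of the span's two sides, so a step beyond the span's nearer end can still lie within the allowance; taken as it is, the barrier at M06-2X/def2-TZVP misses that at ωB97M-V/def2-TZVP by 1.3 kcal/mol; this step is one of the 65 steps counted.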